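How far along its path does the saddle point of this step lie, and does it stand where the others of its kind stand?

Let us begin with the groups on the reacting atoms, and for that we need the whole step in front of us: `C/[N+:8]([CH2-:7])=[CH:1]/C#N.C[C:3]#[C:5]Br>>C[N:8]1[CH2:7][C:5](Br)=[C:3](C)[C@@H:1]1C#N`.

Take the left-hand molecule, `[CH2-:7]/[N+:8](C)=[CH:1]\C#N`, atom by atom. Its reacting atoms form a chain: C7, N8, C1. C7 is a methylene end, with two hydrogens and the formal negative charge. N8, in the middle of the chain, bears the formal positive charge and a methyl group. C1 bears one hydrogen and a cyano group, and the drawing joins it to N8 by a double bond. Now the other molecule, `C[C:3]#[C:5]Br`. Its reacting atoms are the two carbons of the triple bond: C3 bears a methyl group and C5 bears a bromine atom.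

As drawn, from left to right, this step is a 1,3-dipolar cycloaddition of an azomethine ylide to an alkyne.

Now follow the labels across the arrow. The new bond C1-C3 forms between the carbon with the cyano group and the carbon with the methyl group. The new bond C7-C5 forms between the methylene end and the carbon with the bromine atom. Those are the two bonds that form, and the drawing shows none that breaks. C3-C5 is drawn as a triple bond in the alkyne and as a double bond in the product, C1-N8 drops from a double bond to a single bond, and the two formal charges of the ylide are gone from the right-hand side.

Walk round the product, `C[C:3]1=[C:5](Br)[CH2:7][N:8](C)[C@H:1]1C#N`, and you meet a five-membered ring: N8, C7, C5, C3, C1, and back to N8. Every group has stayed on its atom. N8 still bears its methyl group, C7 its two hydrogens, C5 its bromine atom, C3 its methyl group, and C1 its hydrogen and cyano group. The ring's one double bond therefore joins the carbon with the bromine atom to the carbon with the methyl group. C1 now has four different neighbours, hydrogen, the cyano carbon, N8 and C3, and the product is drawn with one definite configuration at that atom.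

At B3LYP-D3(BJ)/def2-SVP in the gas phase: electronic energies, counted from the complex of the two partners; a bond's progress is the share made of its change in Wiberg bond order between the path's two ends.

8.5 kcal/mol up to the saddle point, -70.2 kcal/mol from end to end of the path.

At the saddle point C1-C3 measures 2.69 Å (bond order 0.15) and C7-C5 measures 2.33 Å (bond order 0.24).

There the two forming bonds have come 20% of their way on the mean; in its class, 123 steps computed alike, the median is 21% and eight of ten lie between 15% and 23%: this step lies inside that span.

Halved at the median of their reaction energies, -67.2 kcal/mol, these steps show a median of 19% at the saddle points of the more downhill half and of 22% in the other half: in this class the bonds have come less far at the saddle points of the more downhill steps; this step is of the more downhill half.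

Three classes computed alike, in the order of their median reaction energies, each with that median and with the median of how far the bonds have come at its saddle points: this step's class, 123 steps: -67.2 kcal/mol, 21%; a [3,3]-sigmatropic rearrangement of an allylic imidate to an amide (the Overman type), 90 steps: -19.1 kcal/mol, 45%; a [2+2] cycloreversion of a cyclobutanone to a ketene and an alkene, 32 steps: +22.7 kcal/mol, 52%.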